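A piperidine ring stands at the centre, with a benzimidazole attached directly through the carbon between its nitrogens, and a benzene ring bearing a nitrile attached through a urea. Here is the molecule you asked about: `c1cc2c(cc1)[nH][c:6]([n:1]2)[C@@H:8]1[N:7]([CH2:9][CH2:4][C@@H:5]([NH:2]C(=O)Nc2cc(C#N)ccc2)[CH2:10]1)[CH3:3]`. Your question was what moves when this molecule leaves its starting shape. What happens here is a piperidine ring leaving its chair. The moving atoms run around that ring, from C9 through C4, C5, C10 and C8 to N7, and the bond N7-C9 closes the loop. Both geometries and energies are those of a neural network potential named OrbMol v2. Now read what sits on the loop: the urea nitrogen N2 on C5, the benzimidazole carbon C6 on C8, and the methyl carbon C3 on N7. C8 and N7 are bonded to each other, which places the benzimidazole and the methyl group on neighbouring ring atoms. The drawing leaves several matters open. Which way does each of these groups point at the start? N2 on C5 is equatorial, C6 on C8 is axial and C3 on N7 is axial in the starting chair. Is this chair the lower of the pair? Whether this chair is the lower of the two was not computed. Where does the motion end? From the chair the ring goes over to a twist-boat. What happens at N7, the ring atom carrying the methyl group, along the way? The total of the bond angles around N7 goes from about 335° in the chair to 352° at the transition state and to about 335° in the twist-boat. Does the benzimidazole stay still on C8 meanwhile? The group joined through C8-C6 turns as well. Now for the energies, starting with their origin. The potential was trained to match ωB97M-V in def2-TZVPD. One convention applies to every figure that follows. Gas-phase electronic energy is meant, counted from the starting minimum. The climb out of the chair costs a 9.7 kcal/mol barrier. A single initial conformer lies behind the barrier. The twist-boat, for its part, needs 5.9 kcal/mol for the reverse step. The step ends 3.8 kcal/mol above its start. Other ways out of this chair, and the other chair, were not computed.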